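`CC(=O)[CH:4]=[N+:3]=[N-:9].C1COC([C:6]#[N:2])O1`

The ring in which the bonds change runs through C4, N3, N9, N2 and C6, and the step that closes it is `CC(=O)[CH:4]=[N+:3]=[N-:9].C1COC([C:6]#[N:2])O1>>CC(=O)[C@H:4]1[N:3]=[N:9][N:2]=[C:6]1C1OCCO1`.

The step drawn here, read from left to right, is a 1,3-dipolar cycloaddition of a diazo compound to a cyano group.

What are the two molecules on the left? `CC(=O)[CH:4]=[N+:3]=[N-:9]` is a ketone whose acetyl group stands on the diazo carbon C4. C4 also carries one hydrogen, and the diazo group has a formal plus charge on N3 and a formal minus charge on N9. `[N:2]#[C:6]C1OCCO1` is a dioxolane, a five-membered ring of two oxygens and three carbons, and the carbon between the two oxygens carries the cyano group, with C6 joined to N2 by a triple bond.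

What is the molecule on the right? `CC(=O)[C@H:4]1[N:3]=[N:9][N:2]=[C:6]1C1OCCO1` is one molecule without formal charges, built on a five-membered ring of two carbons and three nitrogens. The acetyl group and the hydrogen stand on C4, now a stereocentre drawn with one configuration, and the dioxolane ring stands on C6.

Which bonds are new? C4-C6 forms, joining the diazo carbon to the cyano carbon. N9-N2 forms, joining the end nitrogen of the diazo group to the cyano nitrogen.

What becomes of the bonds already there? None of them breaks as drawn. C4-N3 drops to a single bond. C6-N2, triple on the left, is double on the right.

In this class two molecules become one; energies, geometries and harmonic frequencies alike come from B3LYP-D3(BJ)/def2-SVP, gas phase; each reaction energy is the difference between the separate, relaxed molecules of the two sides: what the product side has, less what the reactant side has; 298.15 K, every species an ideal gas at 1 atm.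

This step has an electronic reaction energy of -10.7 kcal/mol; in free energy it stands at 7.0 kcal/mol: a correction of +17.7 kcal/mol.

+15.2 kcal/mol is the entropy term by itself: two freely moving molecules have become one, which trades translation and rotation for vibration; zero-point energy and thermal enthalpy make up the other +2.5 kcal/mol of the correction.

Whatever the class, over 22,021 computed steps in which two molecules become one, the largest with 28 non-hydrogen atoms, the correction has a median of +18.1 kcal/mol, and four in five lie between +16.1 kcal/mol and +19.7 kcal/mol; for a similar step of a class not counted here: add 18.1 kcal/mol to its electronic reaction energy; margin 2.0 kcal/mol. That count is mostly of cycloadditions, though, and a whole class of any kind can lie outside its margin, often at about 15 kcal/mol.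

Among 63 counted steps of this class the median correction is +17.2 kcal/mol; +15.9 kcal/mol to +17.8 kcal/mol holds four in five; this step's own correction lies inside that range.

For a further step of the class: add 17.2 kcal/mol to its electronic reaction energy to obtain the one in free energy; margin 1.3 kcal/mol (how far that range reaches from its median); neither margin says how accurate a reaction energy is at this level: each measures the spread of the correction.

Here the rule by the count of molecules yields 7.4 kcal/mol and the calculation 7.0 kcal/mol: a gap of 0.4 kcal/mol, inside that rule's margin of 2.0 kcal/mol.

By the class's rule the estimate is -10.7 kcal/mol plus 17.2 kcal/mol, or 6.5 kcal/mol: a gap of 0.5 kcal/mol to the computed 7.0 kcal/mol, inside that rule's margin of 1.3 kcal/mol; of the two the rule by the count of molecules lands nearer.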